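The bond to be made and the two to be broken lie in `[H]/N=[C:6](/C)[CH2:2][CH:5](O)[N:7](C)C>>O[CH:5]=[CH2:2].[H]/N=[C:6](/C)[N:7](C)C`: N7-C6 forms, C2-C6 breaks and C5-N7 breaks. In this step a carbon-nitrogen bond forms, a carbon-carbon bond breaks, a carbon-nitrogen bond breaks and a carbon-carbon single bond becomes a double bond; the steps of its class, steps that start from one molecule, taken from two public data sets and computed anew, all share this pattern of bonds between the same elements. In the steps of one class the same bonds change and the same ones share an atom; the members have at most 10 non-hydrogen atoms.

The reactant, `[H]/N=[C:6](/C)[CH2:2][CH:5](O)[N:7](C)C`, is one open chain. C6 is an imine carbon: it bears a methyl group and a double bond to a nitrogen that carries one hydrogen. C2 is a methylene group linking C6 to C5. C5 bears a hydroxyl group and one hydrogen besides N7. N7 bears two methyl groups, and three bonds separate it from C6 along the chain, through C5 and C2. At the saddle point the reacting atoms C6, C2, C5 and N7 form a ring of four atoms. C5-C2 rises to a double bond. Two molecules result. One is ethenol, `[CH2:2]=[CH:5]O`, an enol in which the new double bond joins C5, with its hydroxyl group, to C2, now a methylene end. The other is an amidine, `[H]/N=[C:6](/C)[N:7](C)C`, in which C6 bears N7 where it bore C2.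

One level throughout, B3LYP-D3(BJ)/def2-SVP, gas phase, geometries and harmonic frequencies included; in this class one molecule passes through the saddle point; each barrier is taken from the minimum at the reactant end of the path. Vibrations keep half a quantum each even at absolute zero: the zero-point energy; its change on the way to the saddle point goes into the barrier. With zero-point energy the barrier of this step reads 67.4 kcal/mol, in electronic energy 69.9 kcal/mol: they differ by the correction, -2.5 kcal/mol. -2.6 kcal/mol is the median correction over 387 of the class's steps, and -3.4 kcal/mol to -1.6 kcal/mol holds four in five of them; the step told here lies inside that range. To estimate a further step of this class, take 2.6 kcal/mol off its electronic barrier and expect to be within 1.0 kcal/mol, as for at least four in five counted steps. Tried on this step: 69.9 kcal/mol with 2.6 kcal/mol taken off comes to 67.3 kcal/mol; the calculation gives 67.4 kcal/mol: 0.1 kcal/mol off, inside the margin.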